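Take the reaction as drawn: `CC(C)[N:5]=[N+:8]=[N-:3].C[C:1]#[C:6]c1ncco1>>CC(C)[n:5]1[n:8][n:3][c:6](-c2ncco2)[c:1]1C`. The azide nitrogen N5 carries an isopropyl group, and N3 is the open end of the azide. On the alkyne, C1 carries a methyl group and C6 carries the oxazole ring. The new bonds are N5-C1 and N3-C6, and they close the ring of the product. The second reaction uses the same alkyne with a vinyl group on N5: `C=C[N:5]=[N+:8]=[N-:3].C[C:1]#[C:6]c1ncco1>>C=C[n:5]1[n:8][n:3][c:6](-c2ncco2)[c:1]1C`. The change therefore sits directly on an atom that takes on a new bond.

The forecaster reasoned that an isopropyl group would push some electron density into the azide and make N3 a stronger nucleophile. It thought that a vinyl group would conjugate with the azide and spread that density out. The forecaster assumed that the azide would be the partner giving electrons to the alkyne. The forecaster argued that the vinyl conjugation would also have to be given up as N5 rehybridizes. The forecaster judged that the vinyl group would take up less room beside the forming bond and offset part of that penalty. The forecaster concluded that the isopropyl member should have the lower barrier, and it guessed a size for the gap.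

Barriers are counted from the complex of the two partners; unless something else is named they are given in electronic energy, in the gas phase, at ωB97M-V/def2-TZVP//B3LYP-D3(BJ)/def2-SVP. The blind forecast that the isopropyl member would have the lower barrier holds: the barrier in electronic energy above the complex of the two partners at ωB97M-V/def2-TZVP//B3LYP-D3(BJ)/def2-SVP in the gas phase for the vinyl member, 26.4 kcal/mol, is higher than that for the isopropyl member, 24.1 kcal/mol. As for the size of the gap, the blind forecast of 1.5 kcal/mol for the gap by which the isopropyl member would lie below the other, both barriers taken in electronic energy above the complex of the two partners at ωB97M-V/def2-TZVP//B3LYP-D3(BJ)/def2-SVP in the gas phase, came out 0.8 kcal/mol too small, which counts as a hit. Set side by side in the calculation, the barrier in electronic energy above the complex of the two partners at ωB97M-V/def2-TZVP//B3LYP-D3(BJ)/def2-SVP in the gas phase of the isopropyl member lies 2.3 kcal/mol below that of the vinyl member.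

Now for the two transition states. The charges are IAO charges and the bond orders are of Wiberg's kind, in the IAO basis, at B3LYP-D3(BJ)/def2-SVP. The changed group stands on N5. The bond to look at next is N5-C1. N5-C1 and N3-C6 are about equally far along at the transition state of the isopropyl member. At the transition state of the vinyl member, N3-C6 and N5-C1 are about equally far along. Across the pair, the transition state is early in both members. The two members are about the same in the mean share of their change in bond order that the two forming bonds have made, the charge on C6 and the synchronicity, all at the transition state.

The charges on the reacting atoms separate the pair. At the changed atom, the charge on N5 at the transition state of the vinyl member, -0.18 e, is more positive than that at the transition state of the isopropyl member, -0.21 e. Across the forming bond, the charge on C1 at the transition state of the vinyl member, 0.05 e, is more positive than that at the transition state of the isopropyl member, 0.02 e. At the open end of the azide, the charge on N3 at the transition state of the vinyl member, -0.11 e, is more positive than that at the transition state of the isopropyl member, -0.14 e.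

Where does the step end? The reaction energy in electronic energy between the minima at the two ends of the path at ωB97M-V/def2-TZVP//B3LYP-D3(BJ)/def2-SVP in the gas phase for the isopropyl member, -73.2 kcal/mol, is lower than that for the vinyl member, -69.0 kcal/mol. One more pair of barriers remains. The calculation also has a barrier for the isopropyl member of 21.5 kcal/mol in electronic energy above the complex of the two partners at B3LYP-D3(BJ)/def2-SVP in the gas phase. Beside it stands a barrier for the vinyl member of 23.1 kcal/mol in electronic energy above the complex of the two partners at B3LYP-D3(BJ)/def2-SVP in the gas phase.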